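Which bonds have to be made in `[N-:4]=[N+:5]=[O:3].COC(=O)OC[C:7]#[CH:8]>>COC(=O)OC[c:7]1[n:4][n:5][o:3][cH:8]1`? O3-C8 and N4-C7, and these two are new on the product side. None of the links drawn between atoms on the left is gone.

The step drawn here, read from left to right, is a 1,3-dipolar cycloaddition of nitrous oxide to an alkyne.

What are the two molecules on the left? Nitrous oxide is a chain of three atoms with N5 in the middle, double-bonded to both ends. N5 carries a formal positive charge, N4 a formal negative charge, and O3 is uncharged. The alkyne is a methyl carbonate: one oxygen of the carbonate carries a methyl group and the other a methylene carbon, and that methylene carbon is bonded to C7. C7 is triple-bonded to C8, which carries one hydrogen.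

What is the molecule on the right? It is a neutral five-membered ring, running O3, N5, N4, C7, C8 and back to O3.

What becomes of the old multiple bonds? Written with localised bonds, the ring has O3-N5 as a single bond, with N5-N4 and C8-C7 as double bonds.

What stands at the new bonds? C7 bears the methylene carbon with its carbonate and is bonded to N4. C8 bears the hydrogen and is bonded to O3.

The energies are electronic, in the gas phase; the two levels differ in how the energy is computed, not in the structures: the geometries are those of B3LYP-D3(BJ)/def2-SVP; by reaction energy is meant the difference between the separate, relaxed molecules of the two sides.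

From B3LYP-D3(BJ)/def2-SVP to B3LYP-D3(BJ)/def2-TZVP this step's reaction energy goes from -48.2 kcal/mol to -42.2 kcal/mol; that is a shift of +6.0 kcal/mol.

Over 119 counted steps of this class, shifts run from +5.3 kcal/mol to +6.3 kcal/mol in eight cases of ten, with a median of +5.8 kcal/mol; this step, one of those counted, lies inside that span.

For a further step in this class, add 5.8 kcal/mol to the value at B3LYP-D3(BJ)/def2-SVP, and the result estimates that step's reaction energy at B3LYP-D3(BJ)/def2-TZVP; 0.5 kcal/mol is the margin, that span's farthest reach from its median; the margin is on the shift between the two levels alone, not on how accurate either level is.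

Applied to this step, the rule turns -48.2 kcal/mol into -42.4 kcal/mol (plus 5.8 kcal/mol), against -42.2 kcal/mol at B3LYP-D3(BJ)/def2-TZVP; the difference, 0.2 kcal/mol, is inside the margin; the rule aside, 6.0 kcal/mol separates the value at B3LYP-D3(BJ)/def2-SVP from the value at B3LYP-D3(BJ)/def2-TZVP.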